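In `CCCC[C:3](C)=[O+:2][BH3-:8]>>CCCC[C@@H:3](C)[O:2][BH2:8]`, the bond to be made is H8-C3 and the bond to be broken is B8-H8. As drawn, from left to right, this step is a hydride shift from boron to carbon in the Lewis adduct of a borane and a carbonyl compound. The reactant, `[BH3-:8][O+:2]=[C:3](C)CCCC`, is a ketone bound through its oxygen atom O2 to the boron atom B8. B8 carries three hydrogens, H8 among them, and O2 is its fourth neighbour. As drawn, O2 bears a formal positive charge and B8 a formal negative charge. C3 is the carbonyl carbon. It is joined to O2 by a double bond, carries a methyl group and an unbranched butyl chain, and has no hydrogen of its own. The product, `[BH2:8][O:2][C@H:3](C)CCCC`, is an alkoxyborane, and no atom in it bears a formal charge. O2 stands between the same two partners, C3 and B8, on both sides of the arrow. H8 starts on B8 and ends on C3, two atoms that are each bonded to O2 and are not bonded to each other. The hydrogen therefore moves between the two ends of the chain C3, O2, B8, and that chain stays intact throughout. As H8-C3 forms and B8-H8 breaks, C3-O2 drops to a single bond. B8-O2 is drawn as a single bond on both sides. The count of neighbours changes at both ends of the chain: C3 goes from three neighbours to four, and B8 goes from four neighbours to three. The two hydrogens that stay on B8 take no part in the bond changes, and neither do the methyl group and the butyl chain, which remain on C3 with their carbon skeleton unchanged. In the product, C3 carries four different substituents: O2, the former H8, the methyl group and the butyl chain. It is therefore a stereocentre, drawn here in one configuration. The boron atom B8 ends with O2 and two hydrogens as its neighbours.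

At B3LYP-D3(BJ)/def2-SVP in the gas phase: electronic energies, counted from the minimum at the reactant end of the path; a bond's progress is the share made of its change in Wiberg bond order between the path's two ends. This step's barrier is 16.0 kcal/mol and its reaction energy -31.9 kcal/mol. The saddle point in numbers: H8-C3 2.16 Å (bond order 0.04) and B8-H8 1.23 Å (bond order 0.91). 4%: so far, on the mean, the two forming and breaking bonds have come at the saddle point; over 180 steps of the class, computed alike, the median is 11%, and the middle eight tenths run from 4% to 14%: this step lies at the lower edge of that span, within a point of its end. These steps split at their median reaction energy, -37.6 kcal/mol: the more downhill half has its saddle points at a median of 12%, the other half at 9%: 3 points apart, the more downhill half the further along, but step by step the tie is weak (a correlation of -0.23 between reaction energy and progress; short of -0.50): in this class the two halves do not part clearly; this step is of the less downhill half. The 154 classes computed alike, cut in three by their median reaction energies: in the most downhill third (-108.0 kcal/mol to -35.0 kcal/mol) the classes' saddle points lie at a median of 26%, in the middle third at 39%, in the third at the uphill end (-10.0 kcal/mol to +38.3 kcal/mol) at 51%; this step's class, at -37.6 kcal/mol, is of the first third; for related steps textbooks know this direction, the more downhill the earlier the saddle point, as the Hammond postulate; inside this step's own class, as said, the halves do not show it. Eight of ten or more of the steps of this step's class keep within 7 points of its median; allow for as much on a next step of the class.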